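Look at the bonds to be made and broken in `C[C:4](=O)[O:3]/[CH:5]=[CH:6]\[CH:1]=[N:2]\Cc1ccccc1>>C[C:4](=O)[N:2](Cc1ccccc1)/[CH:1]=[CH:6]\[CH:5]=[O:3]`: N2-C4 forms and O3-C4 breaks. What do those labels stand for in the drawing? On the left, C4 is the carbonyl carbon of an acetyl group, tied through the ester oxygen O3 to C5. C5 carries a double bond to C6, and C6 is joined by a single bond to C1. C1 is the carbon of an imine, double-bonded to N2, and N2 carries the benzyl group. You can walk along one chain: C4, O3, C5, C6, C1, N2. The new bond joins the two ends of that chain. As drawn, O3 and C1 stand cis across the double bond between C5 and C6.

What do you find on the right? The acetyl group stands on N2, beside the benzyl group, and N2 is now an amide nitrogen with three carbon neighbours: C4, C1 and the benzylic carbon. O3 carries no acetyl group and is the oxygen of an aldehyde at C5.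

Can the atoms between O3 and N2 stay as they were? They cannot, and the drawing tells you how they change. C1-C6 rises to a double bond, and C5-O3 rises to a double bond. N2-C1 drops to a single bond, and C6-C5 drops to a single bond. So, besides the one bond formed and the one broken, four bonds of the chain change their order. The methyl group on C4, the carbonyl oxygen on C4 and the phenyl ring of the benzyl group are the same on both sides. How high is the barrier to this transfer of the acetyl group from O3 to N2?

Each number in a solvent rests on single points at the gas-phase geometries, in electronic energy at B3LYP-D3(BJ)/def2-SVP, and is set against the gas phase; the barrier is counted from the minimum at the reactant end of the path; up to 0.5 kcal/mol counts as about the same. The calculation gives this acetyl transfer a barrier of 5.5 kcal/mol in the gas phase. With the conductor-like model, acetonitrile lowers the barrier by 1.3 kcal/mol; toluene lowers it by 0.7 kcal/mol. With SMD, acetonitrile lowers the barrier by 1.1 kcal/mol; toluene lowers it by 0.5 kcal/mol: the second counts as about the same as in the gas phase. The conductor-like model and SMD lie within 0.5 kcal/mol of each other in the barrier, for each solvent. The charges are IAO charges. The labelled atoms are the imine nitrogen N2, the imine carbon C1, the alkene carbons C6 and C5, the ester oxygen O3 and the acetyl carbonyl carbon C4; at them N2-C4 forms, O3-C4 breaks, C1-C6 and C5-O3 rise to double bonds, and N2-C1 and C6-C5 drop to single bonds. Signs aside, the labelled atoms bear about as much charge at the transition state as at the reactant end of the path. Of every 100 steps computed alike whose labelled atoms bear about as much charge, signs aside, at the transition state, acetonitrile in the conductor-like model lowers the barrier in 46, leaves it about the same in 36 and raises it in 18: this step is one of the 46 with the lower barrier; in SMD acetonitrile lowers this step's barrier.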